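The ring of atoms in which the bonds change can be traced on the reaction as drawn, `COC/[CH:6]=[CH:4]/[CH:3]=[CH:8]/C.c1coc([CH:2]=[O:7])n1>>COC[C@H:6]1[CH:4]=[CH:3][C@@H:8](C)[O:7][C@H:2]1c1ncco1`. Starting at the aldehyde carbon, it runs from C2 to C6, along the chain through C4 and C3 to C8, on to O7 and back to C2. At the saddle point these reacting atoms form a ring of six atoms, and the shape of that transition state is endo. As drawn, from left to right, this step is a hetero-Diels-Alder reaction of a diene with a heterodienophile.

Reading the two sides against each other, two bonds form, C6-C2 and C8-O7. C6-C4 and C3-C8 each drop to a single bond, C2-O7 drops to a single bond as well, and C4-C3 rises to a double bond. C6 carries the methoxymethyl group, C8 the methyl group, and C2 the five-membered ring with its oxygen and nitrogen. Each of these three carbons keeps its substituent and its one hydrogen in the product.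

The saddle point and the minima on both sides were optimised at B3LYP-D3(BJ)/def2-SVP, and every other level below is a single point on those geometries. The structures leave three questions open. How high is the barrier for this step at the level of the geometry, what does the dispersion term contribute to it, and how large are the shifts when the energies are taken at other levels?

Throughout, the level is B3LYP-D3(BJ)/def2-SVP in the gas phase, the energies are given in electronic energy and a barrier is counted from the separated molecules, unless something else is named. The step from the two molecules to the product has a barrier of 12.0 kcal/mol in electronic energy above the separated molecules at B3LYP-D3(BJ)/def2-SVP in the gas phase. For the reaction as a whole the calculation finds a -26.0 kcal/mol reaction energy in electronic energy between the separate, relaxed molecules of the two sides at B3LYP-D3(BJ)/def2-SVP in the gas phase.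

The neighbour in name is the level with the same functional and basis set and with the dispersion term left out. Its single point comes to a barrier of 23.8 kcal/mol in electronic energy above the separated molecules at B3LYP/def2-SVP//B3LYP-D3(BJ)/def2-SVP in the gas phase. The reaction, for its part, has a -15.2 kcal/mol reaction energy in electronic energy between the separate, relaxed molecules of the two sides at B3LYP/def2-SVP//B3LYP-D3(BJ)/def2-SVP in the gas phase. At B3LYP-D3(BJ)/def2-SVP, in electronic energy, the D3(BJ) dispersion term lowers the barrier, counted from the separated molecules, by 11.8 kcal/mol.

The three remaining levels differ from the geometry's own in density functional and in basis set, and they share one basis set among them. What does each give for the barrier and for the reaction energy? Taking them in turn by name, the step has a barrier of 14.5 kcal/mol in electronic energy above the separated molecules at PBE0-D3(BJ)/def2-TZVP//B3LYP-D3(BJ)/def2-SVP in the gas phase. Its counterpart for the reaction is a -27.6 kcal/mol reaction energy in electronic energy between the separate, relaxed molecules of the two sides at PBE0-D3(BJ)/def2-TZVP//B3LYP-D3(BJ)/def2-SVP in the gas phase. From B3LYP-D3(BJ)/def2-SVP to PBE0-D3(BJ)/def2-TZVP//B3LYP-D3(BJ)/def2-SVP the barrier, counted from the separated molecules, rises by 2.5 kcal/mol; both barriers are in electronic energy in the gas phase.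

The next single point carries a barrier of 17.1 kcal/mol in electronic energy above the separated molecules at ωB97M-V/def2-TZVP//B3LYP-D3(BJ)/def2-SVP in the gas phase. Beside it stands a -29.0 kcal/mol reaction energy in electronic energy between the separate, relaxed molecules of the two sides at ωB97M-V/def2-TZVP//B3LYP-D3(BJ)/def2-SVP in the gas phase. From B3LYP-D3(BJ)/def2-SVP to ωB97M-V/def2-TZVP//B3LYP-D3(BJ)/def2-SVP the barrier, counted from the separated molecules, rises by 5.1 kcal/mol; both barriers are in electronic energy in the gas phase.

The third of these single points comes to a barrier of 20.0 kcal/mol in electronic energy above the separated molecules at ωB97X-D/def2-TZVP//B3LYP-D3(BJ)/def2-SVP in the gas phase. With it goes a -25.5 kcal/mol reaction energy in electronic energy between the separate, relaxed molecules of the two sides at ωB97X-D/def2-TZVP//B3LYP-D3(BJ)/def2-SVP in the gas phase. From B3LYP-D3(BJ)/def2-SVP to ωB97X-D/def2-TZVP//B3LYP-D3(BJ)/def2-SVP the barrier, counted from the separated molecules, rises by 8.0 kcal/mol; both barriers are in electronic energy in the gas phase.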